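`[CH:2]#[N+:8][CH2-:4].CN(C)C(=O)[C:5](C)=[CH2:3]>>CN(C)C(=O)[C@@:5]1(C)[CH2:4][N:8]=[CH:2][CH2:3]1`

`[CH:2]#[N+:8][CH2-:4].C[C:5](C=O)=[CH2:3]>>C[C@:5]1(C=O)[CH2:4][N:8]=[CH:2][CH2:3]1`

The two reactions drawn here belong to one class: read from left to right, each is a 1,3-dipolar cycloaddition of a nitrile ylide to an alkene.

Same in both the dimethylcarbamoyl member and the formyl member: the nitrile ylide, a small molecule of three heavy atoms. C2 carries one hydrogen and a triple bond to N8, N8 bears the formal positive charge, and C4 is a methylene end with the formal negative charge. Also shared: the alkene end C3, a terminal methylene double-bonded to C5, and the methyl group on C5. Two bonds form, C2-C3 and C4-C5, each joining an end of the ylide to an end of the alkene. C3-C5 drops to a single bond. The one change is the remaining group on C5: a dimethylcarbamoyl group in the dimethylcarbamoyl member, a formyl group in the formyl member. Each is attached to C5 through its carbonyl carbon. That puts the changed group directly on a reacting atom, one that gains a bond. Each product is a five-membered ring holding one nitrogen and four carbons. In that ring N8 is double-bonded to C2 and single-bonded to C4, and C5 carries the methyl group and the changed group, with no hydrogen.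

Every barrier below is an electronic energy in the gas phase; a barrier means, for both members, the height above the separated molecules; the energies at both levels rest on the geometries optimised at B3LYP-D3(BJ)/def2-SVP; which barrier is the lower is said only for gaps over 1.0 kcal/mol. At M06-2X/def2-TZVP, the dimethylcarbamoyl member has a barrier of 5.9 kcal/mol and the formyl member one of 2.4 kcal/mol: the formyl member has the lower one, by 3.5 kcal/mol. The barriers at ωB97M-V/def2-TZVP are 6.3 kcal/mol for the dimethylcarbamoyl member and 2.7 kcal/mol for the formyl member; between the two lies a gap of 3.6 kcal/mol, the formyl member being the lower. With the change of level the dimethylcarbamoyl member's barrier moves by +0.4 kcal/mol and the formyl member's by +0.3 kcal/mol; the gap between the two, counted as the formyl member's barrier less the dimethylcarbamoyl member's, changes from -3.5 kcal/mol to -3.6 kcal/mol, by 0.1 kcal/mol. Taking the counted pairs of the class together, 72 pairs of 93 reactions, barriers move by 0.3 kcal/mol in the median, gaps by 0.2 kcal/mol, each taken without its sign; in eight of ten pairs the gap moves by 0.4 kcal/mol at most; 62 of the pairs have a gap that is called at M06-2X/def2-TZVP: at ωB97M-V/def2-TZVP the order is kept in 59 of these, turned round in none and too close to call in 3; this pair is among those counted. As for a further pair of this class, the gap at ωB97M-V/def2-TZVP is usually found within 0.4 kcal/mol of the gap at M06-2X/def2-TZVP; the barriers themselves move somewhat further: 0.3 kcal/mol in the median against 0.2 kcal/mol, less than twice as far; these numbers leave aside how near either level comes to the truth. Here the gap moves by 0.1 kcal/mol and so lies within the 0.4 kcal/mol that eight of ten keep; the pair's order holds: the formyl member has the lower barrier at M06-2X/def2-TZVP and at ωB97M-V/def2-TZVP.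

How often such an estimate holds was counted on some computed cases of the class; for further cases it may hold less often.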